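`Br[C:8]#[N+:3][O-:6].FC(F)(F)[N:2]=[CH2:7]`

C8-N2 and O6-C7 are the bonds to look for in `Br[C:8]#[N+:3][O-:6].FC(F)(F)[N:2]=[CH2:7]>>FC(F)(F)[N:2]1[C:8](Br)=[N:3][O:6][CH2:7]1`. As drawn, from left to right, this step is a 1,3-dipolar cycloaddition of a nitrile oxide to an imine.

The left-hand partner, `[O-:6][N+:3]#[C:8]Br`, is the nitrile oxide: a chain of four heavy atoms running from bromine through C8 and N3 to O6. Bromine is bonded to C8, C8 is triple-bonded to N3, and N3 is singly bonded to O6. N3 carries a formal plus charge and O6 a formal minus charge. The right-hand partner, `[CH2:7]=[N:2]C(F)(F)F`, is the imine. Its C7 is a methylene end with two hydrogens, double-bonded to N2, and N2 carries a trifluoromethyl group and no hydrogen.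

The labels give the pairing. C8-N2 is a new bond between the carbon of the nitrile oxide and the nitrogen of the imine, and O6-C7 is a new bond between the oxygen of the nitrile oxide and the carbon of the imine. Two bonds form and, as drawn, none breaks outright: every atom stays joined to its old neighbours. C8-N3 goes from a triple bond to a double bond, and N2-C7 drops to a single bond.

The product, `FC(F)(F)[N:2]1[CH2:7][O:6][N:3]=[C:8]1Br`, is an uncharged five-membered ring of N2, C8, N3, O6 and C7. In it C8 bears the bromine and a double bond to N3, N2 bears the trifluoromethyl group and two ring carbons, and C7 is a ring methylene linking O6 to N2.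

Gas phase, electronic energies, barriers from the separated molecules; the geometries come from B3LYP-D3(BJ)/def2-SVP. -6.0 kcal/mol: by so much this step's barrier moves from B3LYP/def2-SVP, 11.3 kcal/mol, to B3LYP-D3(BJ)/def2-SVP, 5.3 kcal/mol. Among the 50 steps of its class computed alike the median move is -7.6 kcal/mol; between -9.2 kcal/mol and -5.6 kcal/mol lie eight of ten: this step lies inside that span. A next step of this class computed alike: its barrier at B3LYP/def2-SVP plus the class's median, give or take 2.0 kcal/mol, is what to expect at B3LYP-D3(BJ)/def2-SVP: it held in eight of ten or more of these steps. This step's own sum, 3.7 kcal/mol, misses its barrier at B3LYP-D3(BJ)/def2-SVP by 1.6 kcal/mol: within the allowance; taken as it is, the barrier at B3LYP/def2-SVP misses that at B3LYP-D3(BJ)/def2-SVP by 6.0 kcal/mol; this step is itself among the 50 steps counted.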